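Start with what sits around the reacting atoms in `CC(C)[O:8][CH2:3][CH3:9]`. C3 is the methylene carbon of the ethyl group. It carries the hydrogen H3, the methyl carbon C9 and the ether oxygen O8, and O8 in turn holds an isopropyl group that takes no part in the bond changes. The products as drawn are `CC(C)[O+:8]=[CH-:3]` and methane, `[CH4:9]`.

Reading the two sides against each other, C3 gives up two of its partners in the same step. C9-C3 breaks, C3-H3 breaks, and C9-H3 forms, so the methyl group leaves with a hydrogen taken from the very carbon it was attached to. C3, H3 and C9 make up a three-membered ring at the saddle point. O8 stands outside that ring. C3-O8, drawn single in the ether, rises to a double bond in the fragment that remains, with a formal plus on O8 and a formal minus on C3.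

For someone who reads such results and does not produce them, the practical questions are these. How high is the barrier for pushing methane out of a plain ether in this way? And by how much does the answer differ when the same structures are handed to another level?

A word on conventions comes before any energy: what follows is electronic energy at B3LYP-D3(BJ)/def2-SVP in the gas phase wherever nothing else is named, with each barrier counted from the minimum at the reactant end of the path. The saddle point and the minima on both sides were optimised there, and the other levels are single points on those structures.

The shifts come before the barriers. To begin, going from B3LYP-D3(BJ)/def2-SVP to B3LYP/def2-SVP//B3LYP-D3(BJ)/def2-SVP, in electronic energy in the gas phase, moves the barrier, counted from the minimum at the reactant end of the path, by 0.1 kcal/mol, which counts as about the same. Next in line, the calculation finds that going from B3LYP-D3(BJ)/def2-SVP to M06-2X/def2-TZVP//B3LYP-D3(BJ)/def2-SVP, in electronic energy in the gas phase, raises the barrier, counted from the minimum at the reactant end of the path, by 4.6 kcal/mol. For the remaining level, going from B3LYP-D3(BJ)/def2-SVP to ωB97M-V/def2-TZVP//B3LYP-D3(BJ)/def2-SVP, in electronic energy in the gas phase, raises the barrier, counted from the minimum at the reactant end of the path, by 3.7 kcal/mol.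

Now the barriers themselves, in the same order of levels: keeping the structures of the saddle point and of the minima on both sides as B3LYP-D3(BJ)/def2-SVP gave them, the barrier in electronic energy above the minimum at the reactant end of the path in the gas phase is 82.6 kcal/mol at B3LYP-D3(BJ)/def2-SVP, 82.5 kcal/mol at B3LYP/def2-SVP, 87.3 kcal/mol at M06-2X/def2-TZVP and 86.3 kcal/mol at ωB97M-V/def2-TZVP.

What remains is the energy of the products against the ether. The computed result is a 64.2 kcal/mol reaction energy in electronic energy between the minima at the two ends of the path at B3LYP-D3(BJ)/def2-SVP in the gas phase. Then the step has a 62.6 kcal/mol reaction energy in electronic energy between the minima at the two ends of the path at B3LYP/def2-SVP//B3LYP-D3(BJ)/def2-SVP in the gas phase. The third entry in the series is a 64.0 kcal/mol reaction energy in electronic energy between the minima at the two ends of the path at M06-2X/def2-TZVP//B3LYP-D3(BJ)/def2-SVP in the gas phase. The fourth comes out with a 61.5 kcal/mol reaction energy in electronic energy between the minima at the two ends of the path at ωB97M-V/def2-TZVP//B3LYP-D3(BJ)/def2-SVP in the gas phase.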